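An ethyl group, two methyl groups and a methoxy group sit on the reacting atoms of `CC[N-:2]/[N+:9](C)=[N:8]/C.CO[C:4]#[CH:7]>>CC[N:2]1[N:9](C)[N:8](C)[C:4](OC)=[CH:7]1`. The step drawn here, read from left to right, is a 1,3-dipolar cycloaddition of an azimine to an alkyne.

What is the azimine as drawn? It is an open chain of three nitrogens, N2, N9 and N8. N2, at one end, bears the ethyl group and the formal negative charge. N9, in the middle, bears a methyl group and the formal positive charge. N8, at the other end, bears the second methyl group and is joined to N9 by a double bond. N2 and N9 are joined by a single bond, and the molecule as a whole carries no net charge.

What is the alkyne as drawn? Its two carbons, C4 and C7, are joined by a triple bond. C4 bears the methoxy group through its oxygen, and C7 bears a hydrogen.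

Which end of the chain bonds to which carbon? N8-C4 is one new bond: it joins the methyl-bearing end of the chain to the methoxy-bearing carbon. N2-C7 is the other new bond: it joins the ethyl-bearing end to the carbon with the hydrogen. Two bonds form in the same step, and no bond between two atoms is lost.

What becomes of the bonds already there? N8-N9 drops to a single bond. C4-C7 drops to a double bond. N2-N9 is drawn single on both sides of the arrow.

What is new in the product? It holds a ring of five atoms, N2, N9, N8, C4 and C7, with no formal charge on any of them, and each of the three nitrogens now bears three single bonds.

Counted from the separated molecules; in this class two molecules meet at the saddle point; all at B3LYP-D3(BJ)/def2-SVP in the gas phase, the geometries and harmonic frequencies too. The energy that vibrations keep at absolute zero, the zero-point energy, differs between starting point and saddle point: that difference is added. A correction of +0.9 kcal/mol leads from 20.1 kcal/mol in electronic energy to 21.0 kcal/mol with zero-point energy. 338 reactions of the class are counted: their median correction is +1.0 kcal/mol, and four of five run from +0.7 kcal/mol to +1.3 kcal/mol. What to try on a further reaction of the class: add 1.0 kcal/mol, allow a margin of 0.3 kcal/mol; at least four cases in five stayed inside that. Here: 20.1 kcal/mol plus 1.0 kcal/mol makes 21.1 kcal/mol, against 21.0 kcal/mol computed: 0.1 kcal/mol apart, inside the margin.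

How often such an estimate holds was counted on some computed cases of the class; for further cases it may hold less often.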